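`[CH2:4]=[N+:3]=[N-:7].C[C:9]([N+](=O)[O-])=[CH2:2]>>C[C@@:9]1([N+](=O)[O-])[N:7]=[N:3][CH2:4][CH2:2]1`

`[CH2:4]=[N+:3]=[N-:7].CC(=O)[C:9](C)=[CH2:2]>>CC(=O)[C@:9]1(C)[N:7]=[N:3][CH2:4][CH2:2]1`

The pair shown is made of two reactions of a single class: from left to right as drawn, a 1,3-dipolar cycloaddition of a diazo compound to an alkene each time.

The single change between the two structures is the group on C9: the nitro member carries a nitro group there, the acetyl member an acetyl group. The left-hand side of each reaction holds two separate molecules: the diazo compound, with the chain C4, N3, N7, and an alkene with the double bond C2-C9, whose C9 also bears a methyl group. The right-hand side holds one molecule, with a ring of five atoms: C2, C4, N3, N7 and C9. In both members this ring has two new bonds, C4-C2 and N7-C9. C2-C9 drops to a single bond, and so does C4-N3. The formal charges on N3 and N7 are gone. The changed group stands directly on C9 on each side, an atom whose bonds change: on an alkene carbon on the left, on the ring carbon bonded to N7 and C2 on the right.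

The four numbers rest on the structures optimised in the gas phase; the level B3LYP-D3(BJ)/def2-SVP and electronic energy are common to the four reaction energies; a difference of 1.0 kcal/mol or less is too close to call; above that, the lower reaction energy is the more negative or less positive one; for both members the reaction energy is taken between the separate, relaxed molecules of the two sides, right-hand side less left-hand side. In the gas phase the nitro member shows a reaction energy of -33.6 kcal/mol, the acetyl member one of -32.5 kcal/mol; the two differ by 1.1 kcal/mol, with the nitro member the lower. The nitro member has a reaction energy of -34.1 kcal/mol in a conductor-like polarizable continuum model of acetonitrile, the acetyl member one of -32.8 kcal/mol; the two differ by 1.3 kcal/mol, with the nitro member the lower. On paper, the acetyl member's reaction forwards and the nitro member's backwards add up to an exchange, whose energy is the acetyl member's reaction energy less the nitro member's. As the medium changes, the nitro member's reaction energy shifts by -0.5 kcal/mol, the acetyl member's by -0.3 kcal/mol; the difference reads +1.1 kcal/mol in the gas phase and +1.3 kcal/mol in the conductor-like model of acetonitrile and so changes by 0.2 kcal/mol. For this class the count runs over 132 pairs, which draw on 150 reactions: one reaction energy shifts by 1.6 kcal/mol and a pair's difference by 0.6 kcal/mol (median sizes); in eight pairs out of ten the difference changes by 1.3 kcal/mol at most; 92 pairs can be ranked in the gas phase, and in the conductor-like model of acetonitrile the ranking is unchanged in 84, reversed in none and lost, as too close, in 8; this pair was itself counted. For a pair of the class that was not counted, the difference in the gas phase serves as the estimate in the conductor-like model of acetonitrile, to within 1.3 kcal/mol eight times out of ten; of the 92 ranked pairs the ranking survives in 84; one reaction energy alone shifts by 1.6 kcal/mol in the median, at least double the 0.6 kcal/mol of a difference; agreement between the two settings is counted; the accuracy of the continuum model is a separate matter. Carried over unchanged, this pair's difference would be off by 0.2 kcal/mol, within the 1.3 kcal/mol allowed; in the gas phase as in the conductor-like model of acetonitrile, the lower reaction energy belongs to the nitro member.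

How often such an estimate holds was counted on some computed cases of the class; for further cases it may hold less often.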